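I start with the two partners. `CC(=O)/[CH:9]=[N+:7](/C)[O-:8]` has C9 double-bonded to N7. C9 carries an acetyl group and a hydrogen. N7 carries a methyl group and O8, with a positive formal charge on N7 and a negative one on O8. `COC(=O)OC[C:5]#[CH:2]` ends in the triple bond C5-C2. C2 carries a hydrogen. C5 carries a methylene group, and that methylene leads through an oxygen to a methyl carbonate group. The product as drawn is `COC(=O)OC[C:5]1=[CH:2][O:8][N:7](C)[C@@H:9]1C(C)=O`.

The step drawn here, read from left to right, is a 1,3-dipolar cycloaddition of a nitrone to an alkyne.

I read the changes off the drawing. C9-C5 forms. O8-C2 forms. C9-N7 drops to a single bond. C5-C2 is triple on the left and double on the right. The product holds a ring of five atoms: C5, C2, O8, N7 and C9. The acetyl group stays on C9.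

Now the energy. The saddle point and the minima on both sides were optimised at B3LYP-D3(BJ)/def2-SVP. Every other level here is a single point on those structures. How high is the saddle point? How far does that number differ from level to level? The level is B3LYP-D3(BJ)/def2-SVP in the gas phase, the energies are given in electronic energy and a barrier is counted from the separated molecules, unless something else is named.

I take the shifts one at a time. Going from B3LYP-D3(BJ)/def2-SVP to B3LYP/6-31G(d)//B3LYP-D3(BJ)/def2-SVP, in electronic energy in the gas phase, raises the barrier, counted from the separated molecules, by 9.3 kcal/mol.

I change functional. Going from B3LYP-D3(BJ)/def2-SVP to ωB97X-D/def2-SVP//B3LYP-D3(BJ)/def2-SVP, in electronic energy in the gas phase, raises the barrier, counted from the separated molecules, by 2.5 kcal/mol.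

I keep that functional and change the basis set. Going from B3LYP-D3(BJ)/def2-SVP to ωB97X-D/def2-TZVP//B3LYP-D3(BJ)/def2-SVP, in electronic energy in the gas phase, raises the barrier, counted from the separated molecules, by 8.2 kcal/mol.

Now the barriers themselves, in the same order. My reference is a barrier of 4.6 kcal/mol above the separated molecules, in electronic energy at B3LYP-D3(BJ)/def2-SVP in the gas phase. The first single point gives a barrier of 13.9 kcal/mol above the separated molecules, in electronic energy at B3LYP/6-31G(d)//B3LYP-D3(BJ)/def2-SVP in the gas phase. The second gives a barrier of 7.1 kcal/mol above the separated molecules, in electronic energy at ωB97X-D/def2-SVP//B3LYP-D3(BJ)/def2-SVP in the gas phase. The third gives a barrier of 12.8 kcal/mol above the separated molecules, in electronic energy at ωB97X-D/def2-TZVP//B3LYP-D3(BJ)/def2-SVP in the gas phase.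

One question remains. Where does the product lie relative to the separated partners at each level? I begin again at the geometry's own level, with a -52.0 kcal/mol reaction energy between the separate, relaxed molecules of the two sides, in electronic energy at B3LYP-D3(BJ)/def2-SVP in the gas phase. The first single point carries a -43.4 kcal/mol reaction energy between the separate, relaxed molecules of the two sides, in electronic energy at B3LYP/6-31G(d)//B3LYP-D3(BJ)/def2-SVP in the gas phase. The second carries a -57.6 kcal/mol reaction energy between the separate, relaxed molecules of the two sides, in electronic energy at ωB97X-D/def2-SVP//B3LYP-D3(BJ)/def2-SVP in the gas phase. The third carries a -49.7 kcal/mol reaction energy between the separate, relaxed molecules of the two sides, in electronic energy at ωB97X-D/def2-TZVP//B3LYP-D3(BJ)/def2-SVP in the gas phase.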